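Start with the ends of the diene: `F/[CH:9]=[CH:8]/[CH:6]=[CH2:2]` has a fluorine and one hydrogen on C9, while C2 at the other end of the chain is a plain methylene end. The middle of the diene is the single bond between C6 and C8. The partner is the alkene `N#CCOC(=O)[CH:4]=[CH2:1]`, an acrylate ester: C4 carries the ester carbonyl and one hydrogen, C1 is a methylene end, and the ester oxygen carries a cyanomethyl group. The two molecules join at both ends of the diene: C2-C4 forms on one side and C9-C1 forms on the other. The plain end of the diene goes to the ester-bearing carbon, and the fluorine-bearing end goes to the methylene end of the alkene. Inside the diene, C2-C6 and C8-C9 each drop to a single bond and C6-C8 rises to a double bond; in the alkene, C4-C1 drops to a single bond. The transition state is endo, with the ester carbonyl s-cis to the C4-C1 double bond and the reacting atoms in a ring of six atoms. The product `N#CCOC(=O)[C@H:4]1[CH2:2][CH:6]=[CH:8][C@@H:9](F)[CH2:1]1` has a new six-membered carbon ring. On it C4 bears the ester group and C9 the fluorine, with C1 between them.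

Of this reaction's class 31 reactions are computed by us and summarised on a card (the numbers of one class's reactions, counted together); each is, as drawn, a Diels-Alder reaction; they all pair a 1-substituted open-chain diene with a monosubstituted alkene; the card takes, of each reaction, the path that puts the dienophile's carbonyl, cyano or nitro group on its double bond endo (under the diene, towards its two inner carbons) and places the carbon that bears it 1,3 to the diene's substituted carbon on the new ring. A barrier counts from the separated molecules; all energies are electronic, at ωB97M-V/def2-TZVP//B3LYP-D3(BJ)/def2-SVP in the gas phase. The card's barriers have a median of 18.5 kcal/mol; eight of ten lie between 14.6 kcal/mol and 22.4 kcal/mol. Estimating each member by the median of all the others gives a mean absolute error of 3.6 kcal/mol, and 10% of the members come out within two kcal/mol. The other members' median gives this reaction 18.6 kcal/mol. Calculated, this reaction's barrier is 14.6 kcal/mol. Of the card's barriers eight in ten fill a range, and this one lies at its lower edge, within 0.1 kcal/mol of that end. The estimate stands 4.0 kcal/mol too high, which is about as large as the 3.6 kcal/mol that the card errs by on the mean. The two forming bonds go by length on the card: the shorter of each reaction with the shorter ones, the longer with the longer; at the saddle point, for the shorter forming bond (C9-C1 here) the card's middle eight tenths run from 2.06 Å to 2.15 Å, the card's estimate is 2.11 Å, the calculated length 2.09 Å; for the longer forming bond (C2-C4 here) the card's middle eight tenths run from 2.33 Å to 2.52 Å, the card's estimate is 2.42 Å, the calculated length 2.44 Å.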